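`C[c:8]1[n:1][n:6][n:4](-c2cccnc2)[n:3]1`

Notes to self on this one. The drawing shows a five-membered ring of four nitrogens and one carbon. C8 carries a methyl group and N4 carries a pyridyl group attached through a ring carbon. N3 sits between those two substituted atoms, and N1 and N6 carry no group. The step as drawn: `C[c:8]1[n:1][n:6][n:4](-c2cccnc2)[n:3]1>>C[C:8]#[N+:3][N-:4]c1cccnc1.[N:1]#[N:6]`. The step drawn here, read from left to right, is a loss of dinitrogen from a 2,5-disubstituted tetrazole to a nitrile imine. Two bonds break, C8-N1 and N4-N6. N1-N6 ends as the triple bond of dinitrogen, and C8-N3 ends as the triple bond drawn in the other product.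

The forecaster reasoned that the ring's stabilization would be largely surrendered before the strong dinitrogen triple bond was gained. It expected the pyridyl group to spread the negative charge developing on N4. The methyl group should slightly stabilize positive character at C8. The forecaster mistakenly took the pyridine nitrogen's inductive pull to cancel part of that aryl help, when such a pull would further stabilize negative charge on N4. The forecaster concluded that the barrier would come from that balance. For the overall energy, the forecaster reasoned that the triple bond would only partly repay the lost ring stabilization and the new dipole. It expected the step to be uphill in electronic energy and to stay short of the barrier.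

Now the height. Barriers are counted from the minimum at the reactant end of the path; unless something else is named they are given in electronic energy, in the gas phase, at ωB97M-V/def2-TZVP//B3LYP-D3(BJ)/def2-SVP. The climb to the saddle point comes out as a 45.5 kcal/mol barrier in electronic energy above the minimum at the reactant end of the path at ωB97M-V/def2-TZVP//B3LYP-D3(BJ)/def2-SVP in the gas phase. The blind forecast of 41.0 kcal/mol for the barrier in electronic energy above the minimum at the reactant end of the path at ωB97M-V/def2-TZVP//B3LYP-D3(BJ)/def2-SVP in the gas phase came out 4.5 kcal/mol too low.

That is the bare electronic figure, and the other kinds of energy come next. With zero-point energy included, the calculation has a 42.0 kcal/mol barrier in electronic energy with zero-point energy above the minimum at the reactant end of the path at ωB97M-V/def2-TZVP//B3LYP-D3(BJ)/def2-SVP in the gas phase. The enthalpy version is a 42.6 kcal/mol barrier in enthalpy above the minimum at the reactant end of the path at ωB97M-V/def2-TZVP//B3LYP-D3(BJ)/def2-SVP in the gas phase. The free energy of activation is the free-energy gap between the saddle point and the reactant minimum, the quantity a rate expression takes as its exponent. The harmonic treatment gives a 41.6 kcal/mol barrier in free energy (harmonic, 1 atm) above the minimum at the reactant end of the path at ωB97M-V/def2-TZVP//B3LYP-D3(BJ)/def2-SVP in the gas phase. Treating the low modes after Grimme gives a 41.4 kcal/mol barrier in free energy (low modes after Grimme, 1 atm) above the minimum at the reactant end of the path at ωB97M-V/def2-TZVP//B3LYP-D3(BJ)/def2-SVP in the gas phase. The change of standard state comes next, and the harmonic treatment then gives a 41.6 kcal/mol barrier in free energy (harmonic, 1 M) above the minimum at the reactant end of the path at ωB97M-V/def2-TZVP//B3LYP-D3(BJ)/def2-SVP in the gas phase. With the Grimme low modes that switch gives a 41.4 kcal/mol barrier in free energy (low modes after Grimme, 1 M) above the minimum at the reactant end of the path at ωB97M-V/def2-TZVP//B3LYP-D3(BJ)/def2-SVP in the gas phase.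

Next question: what do other levels say? Keeping the structures of the saddle point and of the minima on both sides as B3LYP-D3(BJ)/def2-SVP gave them, the barrier in electronic energy above the minimum at the reactant end of the path in the gas phase is 37.7 kcal/mol at B3LYP-D3(BJ)/def2-SVP, 34.5 kcal/mol at B3LYP-D3(BJ)/def2-TZVP, 43.5 kcal/mol at M06-2X/6-311+G(d,p), 46.3 kcal/mol at M06-2X/6-31G(d) and 45.5 kcal/mol at ωB97M-V/def2-TZVP. Then the shifts against the geometry's own level. First, going from B3LYP-D3(BJ)/def2-SVP to B3LYP-D3(BJ)/def2-TZVP//B3LYP-D3(BJ)/def2-SVP, in electronic energy in the gas phase, lowers the barrier, counted from the minimum at the reactant end of the path, by 3.2 kcal/mol. Next, going from B3LYP-D3(BJ)/def2-SVP to M06-2X/6-311+G(d,p)//B3LYP-D3(BJ)/def2-SVP, in electronic energy in the gas phase, raises the barrier, counted from the minimum at the reactant end of the path, by 5.8 kcal/mol. And going from B3LYP-D3(BJ)/def2-SVP to M06-2X/6-31G(d)//B3LYP-D3(BJ)/def2-SVP, in electronic energy in the gas phase, raises the barrier, counted from the minimum at the reactant end of the path, by 8.7 kcal/mol.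

Last, where the step leads. The geometry's level reports a 17.0 kcal/mol reaction energy in electronic energy between the minima at the two ends of the path at B3LYP-D3(BJ)/def2-SVP in the gas phase. The step comes with a 19.1 kcal/mol reaction energy in electronic energy between the minima at the two ends of the path at ωB97M-V/def2-TZVP//B3LYP-D3(BJ)/def2-SVP in the gas phase. The blind forecast of 18.0 kcal/mol for the reaction energy in electronic energy between the minima at the two ends of the path at ωB97M-V/def2-TZVP//B3LYP-D3(BJ)/def2-SVP in the gas phase came out 1.1 kcal/mol too low, which counts as a hit.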